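In `CS[C:1](=[S:3])[O:6][c:5]1ccccc1C#N>>CS[C:1]([S:3][c:5]1ccccc1C#N)=[O:6]`, what does it cost ring carbon C5 to exchange its oxygen for a sulfur?

The step drawn here, read from left to right, is a 1,3 shift of an aryl group from oxygen to sulfur in O-aryl thiono compounds.

On the left, C1 carries a methylthio group, a double bond to S3 and a single bond to O6, and O6 links C1 to C5 of a six-membered ring. The ring carbon next to C5 bears the cyano group. On the right, C1 holds a double bond to O6 and a single bond to S3, and S3 is attached to C5. Setting the two drawings side by side gives the changes: C5-S3 forms, C5-O6 breaks, O6-C1 rises to a double bond, and C1-S3 drops to a single bond. O6, C1 and S3 remain joined in that order on both sides, so C5 is the atom that moves from one end of this three-atom unit to the other.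

Is there an intermediate on the way? The path runs in one stage.

What separates C5 from its two neighbours at the saddle point? The optimised structure has lengths of 2.25 Å for C5-S3 and 1.82 Å for C5-O6 at the transition state. The two ends of the path supply the reference: C5-O6 measuring 1.38 Å at the reactant end of the path and C5-S3 measuring 1.78 Å at the product end of the path.

By bond order is meant the Wiberg bond order in the IAO basis, by charge the IAO charge, at B3LYP-D3(BJ)/def2-SVP. How much of each bond is present at the saddle point, and how far has each come? The structure carries a C5-S3 bond order of 0.57 at the transition state and a C5-O6 bond order of 0.47. C5-S3 has made 55% of its change in bond order, and C5-O6 has made 52% of its change in bond order. On average the two forming and breaking bonds stand at 54% of their change in bond order, and the saddle point is central. Within the three-atom unit, the same point has an O6-C1 bond order of 1.40 at the transition state and a C1-S3 bond order of 1.32.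

Which of the two heteroatoms gives up electrons on the way to the saddle point? The calculation places S3 with a charge of -0.14 e at the reactant end of the path and S3 with a charge of 0.01 e at the transition state. For the other heteroatom, it has O6 with a charge of -0.29 e at the reactant end of the path and O6 with a charge of -0.36 e at the transition state. The carbon in transit appears as C5 with a charge of 0.22 e at the reactant end of the path and C5 with a charge of 0.17 e at the transition state.

The question of cost remains. Unless something else is named, barriers are counted from the minimum at the reactant end of the path and given in enthalpy, in the gas phase, at B3LYP-D3(BJ)/def2-TZVP//B3LYP-D3(BJ)/def2-SVP. For the climb to this saddle point, the calculation gives a barrier of 34.3 kcal/mol at B3LYP-D3(BJ)/def2-TZVP//B3LYP-D3(BJ)/def2-SVP in the gas phase, in enthalpy, above the minimum at the reactant end of the path. Where does the step end? Its close comes with a -15.8 kcal/mol reaction energy at B3LYP-D3(BJ)/def2-TZVP//B3LYP-D3(BJ)/def2-SVP in the gas phase, in enthalpy, between the minima at the two ends of the path.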